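`[H]/[N:6]=[CH:5]\C=O.[CH2:9]=[CH2:2]`

Four bonds to hydrogen carry this step: C5-H2 forms and N6-H9 forms, while C2-H2 breaks and C9-H9 breaks. The whole change is `[H]/[N:6]=[CH:5]\C=O.[CH2:9]=[CH2:2]>>O=C[CH2:5][NH2:6].[CH:9]#[CH:2]`. The imine `[H]/[N:6]=[CH:5]\C=O` takes up two hydrogen atoms, one at its carbon C5 and one at its nitrogen N6, and becomes the amine `[NH2:6][CH2:5]C=O`. Both hydrogen atoms come from `[CH2:9]=[CH2:2]`, one from each carbon, and what remains of it is `[CH:9]#[CH:2]`. As the drawn structures show, C5-N6 drops to a single bond. The bond C2-C9 is drawn double in the reactant and triple in the product.

At the saddle point the reacting atoms C5, H2, C2, C9, H9 and N6 form a ring of six atoms. This saddle point, and the minima on both sides of it, were optimised at B3LYP-D3(BJ)/def2-SVP in the gas phase; every other level discussed below is a single point on those geometries.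

Two questions are open. How high is the barrier for handing over two hydrogen atoms in this way? And how much does the number move when the level changes while the structures stay as they are?

A word on conventions comes before any energy: the level is B3LYP-D3(BJ)/def2-SVP in the gas phase and the energies are given in electronic energy, unless something else is named; a barrier is counted from the separated molecules.

With the geometry's own level taken as the start, the calculation gives a barrier of 45.1 kcal/mol in electronic energy above the separated molecules at B3LYP-D3(BJ)/def2-SVP in the gas phase. Leaving the dispersion term out yields a barrier of 49.1 kcal/mol in electronic energy above the separated molecules at B3LYP/def2-SVP//B3LYP-D3(BJ)/def2-SVP in the gas phase. The third level in this set arrives at a barrier of 53.7 kcal/mol in electronic energy above the separated molecules at ωB97M-V/def2-TZVP//B3LYP-D3(BJ)/def2-SVP in the gas phase.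

The reaction energies are taken in the same order of levels. For the geometry's own level the computed value is a 20.0 kcal/mol reaction energy in electronic energy between the separate, relaxed molecules of the two sides at B3LYP-D3(BJ)/def2-SVP in the gas phase. Next comes a 20.1 kcal/mol reaction energy in electronic energy between the separate, relaxed molecules of the two sides at B3LYP/def2-SVP//B3LYP-D3(BJ)/def2-SVP in the gas phase. The series closes with a 15.5 kcal/mol reaction energy in electronic energy between the separate, relaxed molecules of the two sides at ωB97M-V/def2-TZVP//B3LYP-D3(BJ)/def2-SVP in the gas phase.

What remains is the size of each shift in the barrier against the geometry's own level. As for the dispersion term, at B3LYP-D3(BJ)/def2-SVP, in electronic energy, the D3(BJ) dispersion term lowers the barrier, counted from the separated molecules, by 4.0 kcal/mol. As for the change of level, going from B3LYP-D3(BJ)/def2-SVP to ωB97M-V/def2-TZVP//B3LYP-D3(BJ)/def2-SVP, in electronic energy in the gas phase, raises the barrier, counted from the separated molecules, by 8.6 kcal/mol.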